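`C1O[CH2:3][CH2:5][C@@H:7]1[OH:1]`

Start with the ring of six reacting atoms at the saddle point, H1, H3, C3, C5, C7 and O1, in this step: `C1O[CH2:3][CH2:5][C@@H:7]1[OH:1]>>[H][H].C(O[CH:3]=[CH2:5])[CH:7]=[O:1]`. The class of this step gathers steps that start from one molecule, drawn from two public data sets and recomputed at one level, in each of which, as here, a hydrogen-hydrogen bond forms, a carbon-carbon bond breaks, a carbon-hydrogen bond breaks, a hydrogen-oxygen bond breaks, a carbon-carbon single bond becomes a double bond and a carbon-oxygen single bond becomes a double bond. For the class it counts which bonds change and which of them share an atom, nothing else in the molecule; no member has more than 8 non-hydrogen atoms. What is the starting molecule? It is tetrahydrofuran with a hydroxyl group on one carbon, a five-membered ring of four carbons and one oxygen. Which atoms of that ring react? Three neighbouring carbons in a row: C7, C5 and C3. C7 carries the hydroxyl group, O1-H1, along with one hydrogen and an unlabelled methylene group bonded to the ring oxygen. C5 is a methylene group between C7 and C3. C3 carries H3, a second hydrogen and the ring oxygen itself. Where does the hydrogen molecule come from? One of its atoms is the hydroxyl hydrogen and the other is a hydrogen of C3: the O1-H1 bond and the C3-H3 bond break, and H1-H3 forms. The ring opens at C7-C5, which breaks. C5-C3 rises to a double bond, and O1-C7 rises to a double bond. And the organic product? It is an open chain with two new ends: a vinyl ether, where C3 holds the ether oxygen and one hydrogen and C5 is a terminal methylene, and an aldehyde, where C7 bears O1 and one hydrogen. The two barriers are taken from the minimum at the reactant end of the path; one level serves throughout, B3LYP-D3(BJ)/def2-SVP, for geometries and harmonic frequencies too; free energies are for an ideal gas at 1 atm, 298.15 K; in this class one molecule passes through the saddle point. To the electronic barrier are added the changes in zero-point energy and thermal enthalpy and the entropy term, which is minus the temperature times the change in entropy. -7.8 kcal/mol: that is the correction of this step, whose barrier is 77.0 kcal/mol in electronic energy and 69.2 kcal/mol in free energy. Over 41 counted steps of the class: a median correction of -7.5 kcal/mol, -8.7 kcal/mol to -5.5 kcal/mol for four in five; this step's correction lies inside that range. The rule to carry over: electronic barrier less 7.5 kcal/mol gives the barrier in free energy, within 2.0 kcal/mol for at least four in five counted steps. On this step the rule predicts 69.5 kcal/mol, the calculation finds 69.2 kcal/mol, 0.3 kcal/mol away, inside the margin. B3LYP-D3(BJ)/def2-SVP puts this step's electronic barrier too low: on the same geometries ωB97M-V/def2-TZVP gives 84.3 kcal/mol.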